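A: Start with what is drawn. The reactant is `CC(C)(C)[C@@H:5]([CH:3]=[CH2:2])[O:8][C:9](C)=[CH2:7]`. C5 bears a tert-butyl group, the vinyl group made of C3 and C2, and the ether oxygen O8. O8 is bonded to C9, which bears a methyl group and the terminal methylene C7.

B: And the product?

A: `CC(C)(C)/[CH:5]=[CH:3]/[CH2:2][CH2:7][C:9](C)=[O:8]`. C7-C2 forms and O8-C5 breaks. C9-O8 rises to a double bond, and C5-C3 rises to a double bond. C7-C9 drops to a single bond, and C3-C2 drops to a single bond. In the transition state the reacting atoms form a ring of six atoms, and its shape is a boat.

B: What would one say from the structures alone?

A: A forecaster who saw only the structures expected a single passage with no intermediate. The forecaster reasoned that the tert-butyl group on C5 weakens the bond to oxygen and supports allylic character at that carbon. It reasoned that the cleavage would therefore change before the new carbon-carbon bond.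

B: And the position of the transition state?

A: The forecaster thought that the ketone makes the reaction strongly exothermic, so the transition state should be early. For the height, it reasoned that the boat shape should add a penalty to the usual barrier of such an ether, and that the substituent on the ether carbon should take some of it back.

B: Then follow the path. What do the terms mean?

A: For the conventions, bond orders are Wiberg bond orders in the IAO basis and charges are IAO charges. On the energies, what follows is electronic energy at B3LYP-D3(BJ)/def2-SVP in the gas phase wherever nothing else is named, with each barrier counted from the minimum at the reactant end of the path.

B: Where do the two sigma bonds stand near the middle of the stretch?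

A: 51% into the stretch of the path in which the bonds change, the electronic energy at B3LYP-D3(BJ)/def2-SVP in the gas phase stands at 26.9 kcal/mol above the minimum at the reactant end of the path; C7-C2 is 2.36 Å long (bond order 0.37), O8-C5 is 2.06 Å long (0.29).

B: Where is the top relative to that point?

A: In the calculation the transition state lies at 43% of the stretch of the path in which the bonds change. Regarding its position, the blind forecast that the transition state would be early does not hold: judged by how far the bond changes have come, the transition state is central.

B: Which of the two bonds moves when?

A: O8-C5 reaches half of its change at 36% of the stretch of the path in which the bonds change, and C7-C2 reaches half of its change at 59% of that stretch. As for the sequence, the blind forecast that O8-C5 would change before C7-C2 along the path holds: along the path O8-C5 changes before C7-C2.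

B: Does anything interrupt the passage?

A: The forecast that the path would run in one stage holds: the path has a single stage.

B: Now look at the product end. How does the new carbon-carbon bond stand there, and what remains of the ether bond?

A: 97% into the stretch of the path in which the bonds change, the electronic energy at B3LYP-D3(BJ)/def2-SVP in the gas phase stands at 0.9 kcal/mol above the minimum at the reactant end of the path; C7-C2 is 1.70 Å long (bond order 0.90), O8-C5 is 2.39 Å long (0.04).

B: How high is the top itself?

A: The path's own summit gives a barrier in electronic energy above the minimum at the reactant end of the path at B3LYP-D3(BJ)/def2-SVP in the gas phase that comes to 27.5 kcal/mol. On the same geometry the second method yields a barrier in electronic energy above the minimum at the reactant end of the path at ωB97M-V/def2-TZVP//B3LYP-D3(BJ)/def2-SVP in the gas phase that comes to 34.0 kcal/mol.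

B: And the number that was put forward?

A: On the height, the blind forecast of 34.0 kcal/mol for the barrier in electronic energy above the minimum at the reactant end of the path at B3LYP-D3(BJ)/def2-SVP in the gas phase lies 6.5 kcal/mol over the calculated value.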